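`O=[S:5]1(=O)[CH2:3][CH:1]=[C:2](Cl)[CH2:4]1>>O=[S:5]=O.Cl[C:2]([CH:1]=[CH2:3])=[CH2:4]`

`O=[S:5]1(=O)[CH2:3][CH:1]=[CH:2][CH2:4]1>>O=[S:5]=O.[CH2:3]=[CH:1][CH:2]=[CH2:4]`

The pair shown is made of two reactions of a single class: from left to right as drawn, a cheletropic loss of sulfur dioxide from a 3-sulfolene to a diene each time.

The chloro member and the hydrogen member share one framework: the left-hand side of each is a single five-membered ring of S5, C3, C1, C2 and C4, with two oxygen atoms on S5. The right-hand side of each consists of two separate molecules: sulfur dioxide, containing S5, and an open chain of four carbon atoms running from C3 through C1 and C2 to C4. For both members, the bonds C3-S5 and C4-S5 are lost, and C1-C2 drops to a single bond, while C3-C1 and C2-C4 each rise to a double bond. The one group that is changed stands on C2: a chlorine atom in the chloro member, a hydrogen atom in the hydrogen member. On the left-hand side, C2 is a ring atom of the C1-C2 double bond and lies next to C4, which is bonded to S5. On the right-hand side, the group is on C2, an inner carbon of the chain.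

The structures of reactants and products were optimised once, at B3LYP-D3(BJ)/def2-SVP, and both levels use them; the reaction energies compared are electronic ones, for the gas phase; either member's reaction energy is a difference between the separate, relaxed molecules of the two sides: right-hand side less left-hand side; lower means more negative or less positive, and a lower member is named only where the two differ by more than 1.0 kcal/mol.

At M06-2X/def2-TZVP the reaction energy of the chloro member is 14.9 kcal/mol and that of the hydrogen member 16.5 kcal/mol, so that the chloro member lies 1.6 kcal/mol lower.

At ωB97M-V/def2-TZVP, 15.4 kcal/mol is computed as the reaction energy of the chloro member, 16.6 kcal/mol as that of the hydrogen member: a difference of 1.2 kcal/mol, and the chloro member lies lower.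

Run the hydrogen member's reaction forwards and the chloro member's backwards, on paper: the energy of that exchange is the hydrogen member's reaction energy less the chloro member's.

The step from M06-2X/def2-TZVP to ωB97M-V/def2-TZVP changes the reaction energy of the chloro member by +0.5 kcal/mol and that of the hydrogen member by +0.1 kcal/mol; the difference was +1.6 kcal/mol and becomes +1.2 kcal/mol: a change of 0.4 kcal/mol.

Within the class (397 counted pairs from 293 reactions), by size, reaction energies shift by 0.9 kcal/mol in the median and differences change by 0.2 kcal/mol; eight in ten differences change by no more than 0.5 kcal/mol; of 300 pairs with a lower member at M06-2X/def2-TZVP, that member is still the lower at ωB97M-V/def2-TZVP in 285, the other one in none, and the call is too close in 15; that count includes this pair.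

Given a further pair from this class, the difference at M06-2X/def2-TZVP is kept as the estimate at ωB97M-V/def2-TZVP, with 0.5 kcal/mol either way covering eight cases out of ten; in 285 of the 300 ranked pairs the lower member stays the same; single reaction energies are shifted at least twice as much, 0.9 kcal/mol against 0.2 kcal/mol in the median; whether either level is right in itself, these counts do not say.

The rule, applied to this pair, misses by 0.4 kcal/mol, within the 0.5 kcal/mol allowed; the ranking is the same both times: the chloro member lies lower at M06-2X/def2-TZVP and at ωB97M-V/def2-TZVP.

How often such an estimate holds was counted on some computed cases of the class; for further cases it may hold less often.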